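`C[C:7](=O)[O:2]/[CH:1]=[CH:5]\[CH:8]=[N:6]\Cc1ccccc1>>C[C:7](=O)[N:6](Cc1ccccc1)/[CH:8]=[CH:5]\[CH:1]=[O:2]`

`C[C:7](=O)[O:2]/[CH:1]=[CH:5]\[CH:8]=[N:6]\c1ccc(C#N)cc1>>C[C:7](=O)[N:6](c1ccc(C#N)cc1)/[CH:8]=[CH:5]\[CH:1]=[O:2]`

One class holds both reactions shown: taken from left to right as drawn, either one is a 1,5-shift of an acyl group from oxygen to nitrogen.

The two reactions differ in one group, the substituent on N6: a benzyl group in the benzyl member, a 4-cyanophenyl group in the 4-cyanophenyl member. On the left-hand side of each reaction stands an open chain: an acetyl group, with C7 as its carbonyl carbon, is attached to O2; O2 is attached to C1; C1 is double-bonded to C5; C5 is joined to C8; and C8 is double-bonded to N6, the imine nitrogen. On the right-hand side stands an open-chain amide that ends in an aldehyde: C7 is attached to N6, and C1 and O2 make up the aldehyde carbonyl. In both members the N6-C7 bond forms and the O2-C7 bond breaks. In the drawing, N6-C8 drops to a single bond, C5-C1 drops to a single bond, C8-C5 rises to a double bond, and C1-O2 rises to a double bond. The varied group stands on N6 on both sides, so it sits on an atom whose bonds change. In the benzyl member a methylene carbon links N6 to the phenyl ring. In the 4-cyanophenyl member a ring carbon is bonded directly to N6, and the cyano group stands further off, at the ring position opposite that carbon.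

Lower means more negative or less positive, and a lower member is named only where the two differ by more than 1.0 kcal/mol; the four reaction energies are electronic energies, computed at B3LYP-D3(BJ)/def2-SVP; the structures of reactants and products were optimised once, in the gas phase, and both media use them; both reaction energies are defined alike: the difference between the reactant and the product, each at its lowest located minimum, with the left-hand side subtracted.

The reaction energies in the gas phase are -8.5 kcal/mol (the benzyl member) and -2.4 kcal/mol (the 4-cyanophenyl member): a difference of 6.1 kcal/mol, and the benzyl member lies lower.

In a conductor-like polarizable continuum model of toluene the reaction energy of the benzyl member is -9.2 kcal/mol and that of the 4-cyanophenyl member -4.1 kcal/mol, so that the benzyl member lies 5.1 kcal/mol lower.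

On paper, the 4-cyanophenyl member's reaction forwards and the benzyl member's backwards add up to an exchange, whose energy is the 4-cyanophenyl member's reaction energy less the benzyl member's.

On going from the gas phase to the conductor-like model of toluene the reaction energy of the benzyl member shifts by -0.7 kcal/mol, the one of the 4-cyanophenyl member by -1.7 kcal/mol; the difference was +6.1 kcal/mol and becomes +5.1 kcal/mol: a change of 1.0 kcal/mol.

For 169 counted pairs from 148 reactions of the class, the median shift of a reaction energy is 1.0 kcal/mol in size, the median change of a difference 0.6 kcal/mol; eight in ten differences change by 1.2 kcal/mol or less; ranking is possible in the gas phase for 108 pairs: in the conductor-like model of toluene the ranking comes out the same in 95, opposite in none, too close to call in 13; the pairs counted for the class include this pair.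

On a further pair from this class, no correction is applied: the difference in the gas phase is taken over in the conductor-like model of toluene, and eight times out of ten that misses by 1.2 kcal/mol or less; the lower member stays the lower in 95 of 108 pairs that can be ranked; a difference changes by 0.6 kcal/mol in the median, a reaction energy on its own shifts by 1.0 kcal/mol: more, though not twice as much; the 1.2 kcal/mol reflects how the differences scatter, not how accurate the continuum model is.

Carried over unchanged, this pair's difference would be off by 1.0 kcal/mol, within the 1.2 kcal/mol allowed; the ranking is the same both times: the benzyl member lies lower in the gas phase and in the conductor-like model of toluene.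

How often such an estimate holds was counted on some computed cases of the class; for further cases it may hold less often.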